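Read the drawing first. The hydrogen member is `C[N+:9](=[CH2:7])[CH2-:4].C[C:1]#[C:3]c1ccoc1>>C[N:9]1[CH2:7][C:1](C)=[C:3](c2ccoc2)[CH2:4]1`: the ylide `[CH2:7]=[N+:9]([CH2-:4])C` meets the alkyne `C[C:1]#[C:3]c1ccoc1`, and the product is `C[C:1]1=[C:3](c2ccoc2)[CH2:4][N:9](C)[CH2:7]1`. On the alkyne, C1 carries a methyl group and C3 carries the furan ring. The ylide runs C7, N9, C4, with a methyl group on N9. Two bonds form, C7-C1 and C4-C3, so a five-membered ring closes through N9.

The acetyl member starts from `[CH2-:4]/[N+:9](C)=[CH:7]/[C:6](C)=O` and ends at `C[C:6](=O)[C@@H:7]1[C:1](C)=[C:3](c2ccoc2)[CH2:4][N:9]1C`, with the same alkyne. One hydrogen on C7 is replaced by an acetyl group, attached through C6. The change therefore sits directly on an atom that gains a bond.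

The forecaster reasoned that the acetyl group would draw electron density out of the ylide by conjugation and stabilise its ground state. It reasoned that this would weaken the ylide's push into the empty orbital of an unactivated alkyne. The forecaster thought the group's size at C7 would also resist the bond forming to C1. The forecaster expected the hydrogen member to have the lower barrier, with a penalty on the acetyl member for losing that stabilisation.

What follows is electronic energy at ωB97M-V/def2-TZVP on geometries from B3LYP-D3(BJ)/def2-SVP in the gas phase, with each barrier counted from the separated molecules, wherever nothing else is named. The order of the pair: the blind forecast that the hydrogen member would have the lower barrier holds: the barrier in electronic energy above the separated molecules at ωB97M-V/def2-TZVP//B3LYP-D3(BJ)/def2-SVP in the gas phase for the hydrogen member, 2.2 kcal/mol, is lower than that for the acetyl member, 7.0 kcal/mol. The blind forecast of 5.0 kcal/mol for the gap by which the hydrogen member would lie below the other, both barriers taken in electronic energy above the separated molecules at ωB97M-V/def2-TZVP//B3LYP-D3(BJ)/def2-SVP in the gas phase, came out 0.2 kcal/mol too large, which counts as a hit. In the calculation, with the acetyl group on C7, the barrier in electronic energy above the separated molecules at ωB97M-V/def2-TZVP//B3LYP-D3(BJ)/def2-SVP in the gas phase of the acetyl member lies 4.8 kcal/mol above that of the hydrogen member.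

Now the transition states. The charges are IAO charges and the bond orders are of Wiberg's kind, in the IAO basis, at B3LYP-D3(BJ)/def2-SVP. In the hydrogen member the reacting atoms form a ring of five atoms there, and the acetyl member's transition state is s-cis. The group stands on C7. The bond to ask about is C7-C1, then C4-C3. C7-C1 and C4-C3 are about equally far along at the transition state of the hydrogen member, and at the transition state of the acetyl member, C4-C3 and C7-C1 are about equally far along. How far have the two come by that point? For C7-C1 and C4-C3, the mean share of their change in bond order that the two forming bonds have made at the transition state of the acetyl member, 26%, is larger than that at the transition state of the hydrogen member, 19%. On the position along the path, the transition state is early in both members. The two members are about the same in the charge on C1, the charge on C3 and the synchronicity, all at the transition state.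

The end of the step comes next: the reaction energy in electronic energy between the separate, relaxed molecules of the two sides at ωB97M-V/def2-TZVP//B3LYP-D3(BJ)/def2-SVP in the gas phase for the hydrogen member, -85.5 kcal/mol, is lower than that for the acetyl member, -74.3 kcal/mol. Back on the barriers, the barrier in electronic energy above the separated molecules at B3LYP-D3(BJ)/def2-SVP in the gas phase for the hydrogen member, -0.4 kcal/mol, is lower than that for the acetyl member, 4.3 kcal/mol.

That leaves the two ends of the ylide. On C7, the atom with the group, the charge on C7 at the transition state of the hydrogen member, -0.32 e, is more negative than that at the transition state of the acetyl member, -0.18 e. At the other end, the charge on C4 at the transition state of the acetyl member, -0.20 e, is more positive than that at the transition state of the hydrogen member, -0.29 e. Does the charge on C4 go along with the barrier here?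

In this pair the lower barrier in electronic energy above the separated molecules at ωB97M-V/def2-TZVP//B3LYP-D3(BJ)/def2-SVP in the gas phase goes with the more negative charge on C4 at the transition state.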